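Before any number is quoted, look at what the drawing itself gives. The reactant `[CH2:11]=[CH:5][CH2:2][O:4][c:1]1[cH:10][cH:7][cH:8]c(C(F)F)c1` is a benzene ring that carries an allyloxy group on C1 and a difluoromethyl group on a ring carbon two positions further round, on the side away from C10. C10 is the ring carbon next to C1 and bears a hydrogen. O4 links C1 to the methylene carbon C2, and the allyl chain runs on through C5 to the terminal carbon C11.

The product `[CH2:2]=[CH:5][CH2:11][C@H:10]1[CH:7]=[CH:8]C(C(F)F)=C[C:1]1=[O:4]` tells which bonds must change. C10-C11 forms and O4-C2 breaks. C1-O4 rises to a double bond, and so does C2-C5, while C5-C11 drops to a single bond. The allyl group therefore ends up on C10, attached by its other end, and the ring is a cyclohexadienone in which C10 has become a stereocentre. At the transition state six of the labelled atoms form a ring, in the boat shape.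

How high is the climb to that saddle point? And which quantity is meant when one asks? A convention has to be fixed at this point: unless something else is named, an energy here is an electronic energy at ωB97M-V/def2-TZVP on geometries from B3LYP-D3(BJ)/def2-SVP in the gas phase, and a barrier is counted from the reactant at its lowest located minimum. With that settled, the calculation finds a barrier in electronic energy above the reactant at its lowest located minimum at ωB97M-V/def2-TZVP//B3LYP-D3(BJ)/def2-SVP in the gas phase that comes to 44.8 kcal/mol.

What happens once the vibrations are counted at their zero-point level? The answer is a barrier in electronic energy with zero-point energy above the reactant at its lowest located minimum at ωB97M-V/def2-TZVP//B3LYP-D3(BJ)/def2-SVP in the gas phase that comes to 42.9 kcal/mol.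

The enthalpy of activation is the difference in heat content between the saddle point and the reactant, thermal terms included. What does that step do here? In the frequency calculation, going from electronic energy to enthalpy at B3LYP-D3(BJ)/def2-SVP in the gas phase lowers the barrier, counted from the reactant at its lowest located minimum, by 2.0 kcal/mol.

What does the free energy give? For this rearrangement it is a barrier in free energy (harmonic, 1 atm) above the reactant at its lowest located minimum at ωB97M-V/def2-TZVP//B3LYP-D3(BJ)/def2-SVP in the gas phase that comes to 43.4 kcal/mol.

Do the low modes, treated otherwise, change the correction? Here going from electronic energy to free energy (low modes after Grimme, 1 atm) at B3LYP-D3(BJ)/def2-SVP in the gas phase lowers the barrier, counted from the reactant at its lowest located minimum, by 1.5 kcal/mol.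

One question remains: which value stands when the standard state is changed as well? The computed result is a barrier in free energy (low modes after Grimme, 1 M) above the reactant at its lowest located minimum at ωB97M-V/def2-TZVP//B3LYP-D3(BJ)/def2-SVP in the gas phase that comes to 43.2 kcal/mol.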